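Let us put the step on the board: `c1cc([C@@H:7]2[N:2]=[CH:3][CH2:6]2)co1>>c1cc(/[CH:7]=[N:2]\[CH:3]=[CH2:6])co1`. We start with the bonds. C6-C7 breaks. N2-C7 rises to a double bond, C6-C3 rises to a double bond, and C3-N2 drops to a single bond. The structure on the left carries a four-membered ring. C7 also bears the five-membered ring with its oxygen, and that ring stays as drawn on both sides. On the right, the four reacting atoms stand in an open chain, from C7 to N2 to C3 to C6. As drawn, from left to right, this step is a four-electron ring opening of a 1-azetine.

How high is the barrier of this step? And when we speak of the barrier of this one saddle point, which number do we mean: which kind of energy, counted from where? We need a convention before we write anything down. Unless something else is named, an energy here is an electronic energy at ωB97M-V/def2-TZVP on geometries from B3LYP-D3(BJ)/def2-SVP in the gas phase, and a barrier is counted from the reactant at its lowest located minimum. On that footing the bare electronic energy comes first, and the calculation finds a barrier of 39.0 kcal/mol in electronic energy above the reactant at its lowest located minimum at ωB97M-V/def2-TZVP//B3LYP-D3(BJ)/def2-SVP in the gas phase.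

Now we walk along the kinds of energy, one term at a time. The first term on the board is the zero-point energy. Going from electronic energy to electronic energy with zero-point energy at B3LYP-D3(BJ)/def2-SVP in the gas phase lowers the barrier, counted from the reactant at its lowest located minimum, by 1.8 kcal/mol. We write down a barrier of 37.2 kcal/mol in electronic energy with zero-point energy above the reactant at its lowest located minimum at ωB97M-V/def2-TZVP//B3LYP-D3(BJ)/def2-SVP in the gas phase.

The enthalpy of activation is the heat taken up at constant pressure in going from the reactant to the saddle point. Here the board carries a barrier of 37.2 kcal/mol in enthalpy above the reactant at its lowest located minimum at ωB97M-V/def2-TZVP//B3LYP-D3(BJ)/def2-SVP in the gas phase.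

Free energy gets the next line, and there we have a barrier of 37.5 kcal/mol in free energy (harmonic, 1 atm) above the reactant at its lowest located minimum at ωB97M-V/def2-TZVP//B3LYP-D3(BJ)/def2-SVP in the gas phase. Then we change the treatment of the low modes. That line reads as a barrier of 37.3 kcal/mol in free energy (low modes after Grimme, 1 atm) above the reactant at its lowest located minimum at ωB97M-V/def2-TZVP//B3LYP-D3(BJ)/def2-SVP in the gas phase. Last comes the standard state. The other choice brings a barrier of 37.5 kcal/mol in free energy (harmonic, 1 M) above the reactant at its lowest located minimum at ωB97M-V/def2-TZVP//B3LYP-D3(BJ)/def2-SVP in the gas phase and a barrier of 37.3 kcal/mol in free energy (low modes after Grimme, 1 M) above the reactant at its lowest located minimum at ωB97M-V/def2-TZVP//B3LYP-D3(BJ)/def2-SVP in the gas phase.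

From where have we counted all this? Each of these barriers starts at the reactant at its lowest located minimum. The path has a starting point of its own, the minimum at its reactant end. We take the electronic energy again and count from there, and the calculation reports a barrier of 38.6 kcal/mol in electronic energy above the minimum at the reactant end of the path at ωB97M-V/def2-TZVP//B3LYP-D3(BJ)/def2-SVP in the gas phase.

Where does the step lead? The step ends with a reaction energy in electronic energy between the minima at the two ends of the path at ωB97M-V/def2-TZVP//B3LYP-D3(BJ)/def2-SVP in the gas phase that comes to -4.0 kcal/mol. We also have a reaction energy in electronic energy between the minima at the two ends of the path at B3LYP-D3(BJ)/def2-SVP in the gas phase that comes to -10.0 kcal/mol.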